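`CC(C)O/[CH:4]=[CH:5]\[CH2:2][O:8][C:9]#[N:6]>>CC(C)O[C@@H:4]([CH:5]=[CH2:2])[N:6]=[C:9]=[O:8]`

`COc1cccc(/[CH:4]=[CH:5]\[CH2:2][O:8][C:9]#[N:6])c1>>COc1cccc([C@@H:4]([CH:5]=[CH2:2])[N:6]=[C:9]=[O:8])c1`

As drawn, from left to right, either reaction is a [3,3]-sigmatropic rearrangement of an allylic cyanate or thiocyanate to an isocyanate or isothiocyanate.

The single change between the two structures is the group on C4. The isopropoxy member carries an isopropoxy group there, attached through its oxygen atom; the 3-methoxyphenyl member carries a 3-methoxyphenyl group, attached through a ring carbon, with the methoxy group on the ring further off. The remainder of the two reactants is the same: C4 is double-bonded to C5, C5 is joined to the methylene carbon C2, and C2 bears O8, which carries the cyano group of C9 and N6. The atoms C4, C5, C2, O8, C9 and N6 make up an open chain of six atoms. In both reactions N6-C4 forms and O8-C2 breaks. In the same step, C5-C4 drops to a single bond, C2-C5 rises to a double bond, C9-O8 rises to a double bond, and N6-C9 drops to a double bond. The varied group therefore stands directly on a reacting atom, the carbon that receives the nitrogen. Each product is an isocyanate: C4 bears the varied group, N6 of the isocyanate group and a vinyl group made of C5 and C2.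

Every barrier below is an electronic energy in the gas phase; both levels are asked on one set of geometries, optimised at B3LYP-D3(BJ)/def2-SVP; either member's barrier starts from the reactant at its lowest located minimum; gaps of 1.0 kcal/mol or less are left uncalled.

The isopropoxy member's barrier stands at 9.3 kcal/mol and the 3-methoxyphenyl member's at 16.8 kcal/mol at B3LYP-D3(BJ)/def2-SVP; the gap is 7.5 kcal/mol, and the lower barrier is the isopropoxy member's.

At ωB97M-V/def2-TZVP one finds a barrier of 13.1 kcal/mol for the isopropoxy member and of 21.2 kcal/mol for the 3-methoxyphenyl member, a gap of 8.1 kcal/mol with the isopropoxy member as the lower.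

The barriers move by +3.8 kcal/mol for the isopropoxy member and by +4.4 kcal/mol for the 3-methoxyphenyl member between B3LYP-D3(BJ)/def2-SVP and ωB97M-V/def2-TZVP: the gap (the 3-methoxyphenyl member's barrier less the isopropoxy member's) goes from +7.5 kcal/mol to +8.1 kcal/mol and so moves by 0.6 kcal/mol.

Over 206 counted pairs, made of 148 reactions of this class, a barrier's move has a median size of 5.0 kcal/mol, a gap's move one of 0.7 kcal/mol, and eight of ten gaps move by no more than 1.5 kcal/mol; the order that is called at B3LYP-D3(BJ)/def2-SVP, in 141 pairs, stands at ωB97M-V/def2-TZVP in 126, is turned round in none and is too close to call in 15; this pair is among those counted.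

When a further pair of the class is taken up, the gap at B3LYP-D3(BJ)/def2-SVP carries over to ωB97M-V/def2-TZVP as it is, within 1.5 kcal/mol in eight cases of ten; against a gap's 0.7 kcal/mol, a barrier's own median move is 5.0 kcal/mol: twice as much or more; the 1.5 kcal/mol comes from the spread of the gaps' moves and holds nothing of the error of either level.

The gap of this pair moves by 0.6 kcal/mol, which lies within the 1.5 kcal/mol of eight in ten; the pair's order holds: the isopropoxy member has the lower barrier at B3LYP-D3(BJ)/def2-SVP and at ωB97M-V/def2-TZVP.

How often such an estimate holds was counted on some computed cases of the class; for further cases it may hold less often.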